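`COCc1cccc([C:3]#[N+:4][S-:2])c1.Cl[C:5]#[CH:8]>>COCc1cccc(-[c:3]2[n:4][s:2][cH:8][c:5]2Cl)c1`

`O=C(c1cccc([C:3]#[N+:4][S-:2])c1)C(F)(F)F.Cl[C:5]#[CH:8]>>O=C(c1cccc(-[c:3]2[n:4][s:2][cH:8][c:5]2Cl)c1)C(F)(F)F`

One class holds both reactions shown: taken from left to right as drawn, either one is a 1,3-dipolar cycloaddition of a nitrile sulfide to an alkyne.

The methoxymethyl member and the trifluoroacetyl member share the same alkyne and the same reacting unit. The left-hand side of each holds two molecules. One is an aryl nitrile sulfide, in which C3 carries a benzene ring and is triple-bonded to N4, and S2 is bonded to N4. The other is the alkyne, in which C5 carries chlorine, C8 carries hydrogen, and C5-C8 is a triple bond. The right-hand side of each holds one molecule, an isothiazole with the benzene ring on C3 and chlorine on C5. Two bonds form, C3-C5 and S2-C8, and they close a five-membered ring of C3, N4, S2, C8 and C5. C3-N4 and C5-C8, drawn triple on the left-hand side, stand as ring bonds on the right-hand side. The formal positive charge on N4 and the formal negative charge on S2 are gone on the right-hand side. The one changed group is a substituent of the benzene ring: a methoxymethyl group in the methoxymethyl member, a trifluoroacetyl group in the trifluoroacetyl member. On each side the group sits on the ring carbon meta to the one bonded to C3, two ring bonds away from that carbon and off the atoms whose bonds change.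

A reaction energy is, for both members, the difference between the separate, relaxed molecules of the two sides, left-hand side subtracted from right-hand side; structures are not part of the comparison: reactants and products are the gas-phase ones in both media; lower means more negative or less positive, and a lower member is named only where the two differ by more than 1.0 kcal/mol; the reaction energies compared are electronic ones, from the single level B3LYP-D3(BJ)/def2-SVP. In the gas phase, -84.1 kcal/mol is computed as the reaction energy of the methoxymethyl member, -86.0 kcal/mol as that of the trifluoroacetyl member, so that the trifluoroacetyl member lies 1.9 kcal/mol lower. For the reaction energy in a conductor-like polarizable continuum model of toluene the calculation returns -82.6 kcal/mol for the methoxymethyl member and -84.4 kcal/mol for the trifluoroacetyl member, so that the trifluoroacetyl member lies 1.8 kcal/mol lower. Run the trifluoroacetyl member's reaction forwards and the methoxymethyl member's backwards, on paper: the energy of that exchange is the trifluoroacetyl member's reaction energy less the methoxymethyl member's. From the gas phase to the conductor-like model of toluene, +1.5 kcal/mol is the shift of the methoxymethyl member's reaction energy and +1.6 kcal/mol that of the trifluoroacetyl member's; with its sign, the difference is -1.9 kcal/mol before and -1.8 kcal/mol after the change, 0.1 kcal/mol apart. In this class, where 363 pairs of 281 reactions are counted, a pair's difference changes by a median of 0.2 kcal/mol, against 1.8 kcal/mol for a reaction energy alone, both as sizes; in eight pairs out of ten the change is 0.6 kcal/mol or less; a lower member is named in the gas phase in 186 pairs; in the conductor-like model of toluene that member stays lower in 176, gives way in none, and the call is too close in 10; this pair is part of that count. For a pair of the class that was not counted, no correction is applied: the difference in the gas phase is taken over in the conductor-like model of toluene, and eight times out of ten that misses by 0.6 kcal/mol or less; the lower member stays the lower in 176 of 186 pairs that can be ranked; single reaction energies are shifted at least twice as much, 1.8 kcal/mol against 0.2 kcal/mol in the median; the counts compare one setting with the other and give no verdict on the continuum model. Held against that rule, this pair's difference changes by 0.1 kcal/mol, within the rule's 0.6 kcal/mol; the ranking is the same both times: the trifluoroacetyl member lies lower in the gas phase and in the conductor-like model of toluene.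

How often such an estimate holds was counted on some computed cases of the class; for further cases it may hold less often.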